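The bonds to be made and broken are read from the drawn reaction `CC(C)C[C:3]#[C:5][CH2:2][N+:7](C)(C)[O-:4]>>CC(C)C[C:3](=[C:5]=[CH2:2])[O:4][N:7](C)C`: C3-O4 forms and C2-N7 breaks. The step drawn here, read from left to right, is a [2,3] shift of propargylamine N-oxides to O-allenyl hydroxylamines. The reactant is a tertiary amine oxide. Its nitrogen, N7, carries a formal positive charge and two methyl groups, and its oxygen, O4, is bound to N7 alone and carries a formal negative charge. The remaining substituent on N7 is C2, a methylene carbon joined to the alkyne carbon C5. The other alkyne carbon, C3, bears an isobutyl group. Counted along the chain, O4, N7, C2, C5 and C3 make five atoms, and the new bond joins the two ends of that chain. The product is an allene. In it, C3 bears O4 and the isobutyl group, C3-C5 is a double bond where the reactant has a triple bond, C5-C2 rises to a double bond, and C2 is a terminal methylene carbon. N7, now neutral, bears O4 and the two methyl groups. Both barriers start from the reactant at its lowest located minimum; B3LYP-D3(BJ)/def2-SVP, gas phase, is the level of geometries, harmonic frequencies and energies alike; in this class one molecule passes through the saddle point. Vibrations keep half a quantum each even at absolute zero: the zero-point energy; its change on the way to the saddle point goes into the barrier. A correction of -1.9 kcal/mol leads from this step's barrier of 13.5 kcal/mol in electronic energy to 11.6 kcal/mol with zero-point energy. The median of the corrections over 36 counted steps of this class is -1.7 kcal/mol; between -1.8 kcal/mol and -1.6 kcal/mol lie four of five; the step told here lies under that range. Expect a further step's barrier with zero-point energy to be its electronic barrier less 1.7 kcal/mol, with a margin of 0.1 kcal/mol, as in at least four of five counted steps of the class. The rule's answer for this step is 11.8 kcal/mol, the calculated barrier 11.6 kcal/mol; they part by 0.2 kcal/mol: outside the margin. With the geometries unchanged, a better level, ωB97M-V/def2-TZVP, gives this step an electronic barrier of 23.7 kcal/mol.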